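Which number should I quote as the barrier for turning this isocyanide into the nitrile?

Start with what is drawn. In `Fc1cc(F)c[c:3]([N+:6]#[C-:1])c1` the ring carbon C3 carries the isocyano group through N6, and C1 is the terminal carbon of that group, triple-bonded to N6. The two ring carbons next to C3 carry hydrogen, and the two fluorine atoms stand one ring atom beyond those. In `Fc1cc(F)c[c:3]([C:1]#[N:6])c1` the same ring carries a cyano group, attached through C1. Two bonds change: C3-C1 forms and C3-N6 breaks.

From these structures one would expect the ring to shift across the triple bond in one motion, with C3 bridging N6 and C1 in a roughly triangular arrangement. The forecaster reasoned that a migrating group would have to span two atoms of a short, stiff bond. It thought that the ring's pi system would ease the bridging, and it judged that the two fluorine atoms would weaken that help slightly. The forecaster argued that the nitrile would hold the triple bond in its most stable arrangement. It expected the bond from the ring to carbon to be stronger than the bond from the ring to nitrogen. It concluded that the step would release energy.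

To put a figure on the climb, fix the convention: barriers are counted from the reactant at its lowest located minimum; unless something else is named they are given in electronic energy, in the gas phase, at ωB97M-V/def2-TZVP//B3LYP-D3(BJ)/def2-SVP. On that footing the calculation gives a barrier of 37.5 kcal/mol in electronic energy above the reactant at its lowest located minimum at ωB97M-V/def2-TZVP//B3LYP-D3(BJ)/def2-SVP in the gas phase. The blind forecast of 38.0 kcal/mol for the barrier in electronic energy above the reactant at its lowest located minimum at ωB97M-V/def2-TZVP//B3LYP-D3(BJ)/def2-SVP in the gas phase lies 0.5 kcal/mol over the calculated value and counts as a hit. Between the two sides of the reaction, the calculation finds a -19.4 kcal/mol reaction energy in electronic energy between the separate, relaxed molecules of the two sides at ωB97M-V/def2-TZVP//B3LYP-D3(BJ)/def2-SVP in the gas phase. The blind forecast of -21.0 kcal/mol for the reaction energy in electronic energy between the separate, relaxed molecules of the two sides at ωB97M-V/def2-TZVP//B3LYP-D3(BJ)/def2-SVP in the gas phase lies 1.6 kcal/mol under the calculated value and counts as a hit.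

Your question really begins here: one saddle point, with its structure untouched, can carry several numbers. Change the kind of energy and leave the rest alone. Including the zero-point term gives a barrier of 35.8 kcal/mol in electronic energy with zero-point energy above the reactant at its lowest located minimum at ωB97M-V/def2-TZVP//B3LYP-D3(BJ)/def2-SVP in the gas phase. Passing to enthalpy, the figure is a barrier of 35.7 kcal/mol in enthalpy above the reactant at its lowest located minimum at ωB97M-V/def2-TZVP//B3LYP-D3(BJ)/def2-SVP in the gas phase. Going on to free energy, we reach a barrier of 35.7 kcal/mol in free energy (harmonic, 1 atm) above the reactant at its lowest located minimum at ωB97M-V/def2-TZVP//B3LYP-D3(BJ)/def2-SVP in the gas phase. Treating the low modes after Grimme, the calculation arrives at a barrier of 35.6 kcal/mol in free energy (low modes after Grimme, 1 atm) above the reactant at its lowest located minimum at ωB97M-V/def2-TZVP//B3LYP-D3(BJ)/def2-SVP in the gas phase.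

The remaining choice is the standard state. It says at which pressure or concentration a species is counted when its free energy is quoted, and for a dissolved species that reference is a fixed concentration. Switching the standard state, the harmonic treatment gives a barrier of 35.7 kcal/mol in free energy (harmonic, 1 M) above the reactant at its lowest located minimum at ωB97M-V/def2-TZVP//B3LYP-D3(BJ)/def2-SVP in the gas phase. For the Grimme treatment the same switch gives a barrier of 35.6 kcal/mol in free energy (low modes after Grimme, 1 M) above the reactant at its lowest located minimum at ωB97M-V/def2-TZVP//B3LYP-D3(BJ)/def2-SVP in the gas phase.

Now return to the bare electronic energy, keep the structures, and change the method. Keeping the structures of the saddle point and of the minima on both sides as B3LYP-D3(BJ)/def2-SVP gave them, the barrier in electronic energy above the reactant at its lowest located minimum in the gas phase is 42.5 kcal/mol at B3LYP-D3(BJ)/def2-SVP, 39.4 kcal/mol at B3LYP-D3(BJ)/6-31G(d), 39.7 kcal/mol at B3LYP-D3(BJ)/def2-TZVP, 37.6 kcal/mol at M06-2X/6-311+G(d,p) and 37.5 kcal/mol at ωB97M-V/def2-TZVP. Each of these can be set against the level that made the geometries. In electronic energy in the gas phase, the change from B3LYP-D3(BJ)/def2-SVP to B3LYP-D3(BJ)/6-31G(d)//B3LYP-D3(BJ)/def2-SVP lowers the barrier, counted from the reactant at its lowest located minimum, by 3.1 kcal/mol. Likewise, in electronic energy in the gas phase, the change from B3LYP-D3(BJ)/def2-SVP to B3LYP-D3(BJ)/def2-TZVP//B3LYP-D3(BJ)/def2-SVP lowers the barrier, counted from the reactant at its lowest located minimum, by 2.8 kcal/mol. And finally, in electronic energy in the gas phase, the change from B3LYP-D3(BJ)/def2-SVP to M06-2X/6-311+G(d,p)//B3LYP-D3(BJ)/def2-SVP lowers the barrier, counted from the reactant at its lowest located minimum, by 4.9 kcal/mol.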